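Notes to self on this step: `Fc1c(F)c(F)c([C:9]#[CH:6])c(F)c1F.C[BH:2]C>>C[B:2](C)/[CH:6]=[CH:9]/c1c(F)c(F)c(F)c(F)c1F`.

C6-B2 and C9-H2 have to form, and B2-H2 has to break. C6-C9 is drawn triple on the left and double on the right. As drawn, from left to right, this step is a hydroboration of an alkyne by a free monomeric borane, boron and hydrogen adding to one side over four centres. Partner A is `[CH:6]#[C:9]c1c(F)c(F)c(F)c(F)c1F`, which bears C6 and C9, and partner B is `C[BH:2]C`, which bears B2 and H2.

Now the neighbours of the reacting atoms. C6 is the end carbon of the alkyne and keeps its own hydrogen all the way through the drawing. C9 carries the fluorinated ring. B2 carries two methyl groups besides H2. So boron ends up on the end carbon, and H2 crosses over to the carbon that bears the ring.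

Convention for these notes: by bond order is meant the Wiberg bond order in the IAO basis, by charge the IAO charge, at B3LYP-D3(BJ)/def2-SVP.

What I want to settle: Do the two new bonds grow in step, or does one run ahead? How much of B2-H2 survives at the saddle point? Which partner gives up electrons on the way there? How high is the climb, and where does the step end?

Start with the geometry. The saddle point has a single imaginary frequency of 354i cm-1 and shows C6-B2 at 1.75 Å and C9-H2 at 1.87 Å and B2-H2 at 1.25 Å at the transition state. For comparison, the end points have B2-H2 measuring 1.22 Å at the reactant end of the path, C6-B2 measuring 1.56 Å at the product end of the path and C9-H2 measuring 1.09 Å.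

Lengths of different atom pairs are awkward to compare with each other, so on to the bond orders. Which new bond has come further? The bond order of C6-B2 at the transition state, 0.58, is larger than that of C9-H2, 0.12. As for progress, C6-B2 has made 54% of its change in bond order at the transition state, C9-H2 has made 13% of its change in bond order and B2-H2 has made 22% of its change in bond order. Along the path C6-B2 changes before C9-H2.

What is moving in the imaginary mode itself? C9-H2 makes up 88% of the stretching of the three forming and breaking bonds in the imaginary mode.

Where does this saddle point lie between the two ends? The three forming and breaking bonds have made 30% of their change in bond order on average at the transition state, and the transition state is early. Is there an intermediate stage to look for? The path runs in one stage.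

Next, the direction of electron flow. Partner A has given up 0.21 e of charge at the transition state, and partner B has taken up 0.21 e of charge at the transition state. Atom by atom, the boron has 0.22 e on B2 at the reactant end of the path and 0.03 e on B2 at the transition state.

Now the energies. Unless something else is named, an energy here is an electronic energy with zero-point energy at ωB97X-D/def2-SVP on geometries from B3LYP-D3(BJ)/def2-SVP in the gas phase and a barrier is counted from the separated molecules. The calculation gives a barrier of 4.0 kcal/mol at ωB97X-D/def2-SVP//B3LYP-D3(BJ)/def2-SVP in the gas phase, in electronic energy with zero-point energy, above the separated molecules. How much does that height depend on the method? Keeping the structures of the saddle point and of the minima on both sides as B3LYP-D3(BJ)/def2-SVP gave them, the barrier in electronic energy with zero-point energy above the separated molecules in the gas phase is 4.9 kcal/mol at B3LYP-D3(BJ)/def2-SVP, 11.3 kcal/mol at B3LYP/6-31G(d), 5.2 kcal/mol at M06-2X/6-31G(d), 7.8 kcal/mol at ωB97X-D/6-311+G(d,p) and 4.0 kcal/mol at ωB97X-D/def2-SVP.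

Last question, the end of the step: for the whole conversion, the computed value is a reaction energy of -53.2 kcal/mol at ωB97X-D/def2-SVP//B3LYP-D3(BJ)/def2-SVP in the gas phase, in electronic energy with zero-point energy, between the separate, relaxed molecules of the two sides.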